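In `FC(F)(F)C(F)(F)[C:3]#[C:4][CH2:2][O:8][CH:1]=[CH2:7]>>FC(F)(F)C(F)(F)[C:3]([CH2:7][CH:1]=[O:8])=[C:4]=[CH2:2]`, the bond to make is C7-C3 and the bond to break is O8-C2. As drawn, from left to right, this step is a propargyl Claisen-type [3,3]-sigmatropic rearrangement to an allene.

The starting material `[CH2:7]=[CH:1][O:8][CH2:2][C:4]#[C:3]C(F)(F)C(F)(F)F` is an ether, with two different carbons on its oxygen, O8. One of them is C1, which carries one hydrogen and belongs to a vinyl group: C1 is double-bonded to C7, the methylene end. The other is C2, a methylene carbon with two hydrogens, and it is joined to the alkyne carbon C4. The triple bond runs from C4 to C3, and C3 carries the pentafluoroethyl group, the one substituent outside the reacting atoms. C7 and C3 are not bonded in this molecule: they stand at the two ends of the chain C7, C1, O8, C2, C4, C3.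

Four further bonds of that chain change along with the two already named. C1-O8 rises to a double bond and C7-C1 drops to a single bond. C2-C4 rises to a double bond and C4-C3 drops to a double bond. At the saddle point the six reacting atoms form a ring.

The product `[CH2:2]=[C:4]=[C:3]([CH2:7][CH:1]=[O:8])C(F)(F)C(F)(F)F` is an allene with an aldehyde on its side chain. New in it are the C7-C3 bond, the carbonyl group at C1 and O8, and the pair of double bonds that meet at C4. C3 now bears the pentafluoroethyl group and the methylene C7, C1 is the aldehyde carbon, and C2 is the methylene end of the allene.

On geometries from B3LYP-D3(BJ)/def2-SVP throughout: electronic energies in the gas phase, with barriers from the reactant at its lowest located minimum. -2.5 kcal/mol: by so much this step's barrier moves from B3LYP/def2-SVP, 26.6 kcal/mol, to B3LYP-D3(BJ)/def2-SVP, 24.1 kcal/mol. Its class, 112 steps computed alike, has a median of -2.3 kcal/mol for that change, with eight of ten from -3.9 kcal/mol to -1.1 kcal/mol: this step lies inside that span. The barrier at B3LYP/def2-SVP with the class's median added came within 1.6 kcal/mol of the barrier at B3LYP-D3(BJ)/def2-SVP in eight of ten or more of these steps: allow for as much on a next step of the class. For this step too the sum came within the allowance: 24.3 kcal/mol, 0.2 kcal/mol from its barrier at B3LYP-D3(BJ)/def2-SVP; without the median added the miss is 2.5 kcal/mol; this step is one of the 112 steps counted.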